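`N[C:2](O)=[CH2:9].O=[CH:11]O>>N[CH:2](O)[CH2:9][C:11](=O)O` is the first reaction, and `[H]/[N:5]=[CH:1]/O.N[CH:6]=[O:3]>>N[CH:6]1[O:3][CH:1](O)[NH:5]1` is the second reaction. How far does the gap between the barrier of formic acid adding its hydrogen and its carbon across a carbon-carbon double bond and the barrier of formamide closing a four-membered ring with its imidic acid partner move on the way from electronic energy to free energy?

I take the first reaction apart. One molecule is `N[C:2](O)=[CH2:9]`. It is an alkene of two carbons. C9 is the methylene end. C2 is the other end. C2 bears an amino group and a hydroxyl group. The other molecule is `O=[CH:11]O`, formic acid. C11 is its carbonyl carbon. C11 holds a doubly bonded oxygen, a hydroxyl group and the hydrogen H11. I commit to the changes one by one. C11-H11 breaks. C2-H11 forms. C9-C11 forms. C2-C9 drops to a single bond. I count: two bonds form, one bond breaks. I check the atoms involved: C2, C9, C11 and H11. At the saddle point these reacting atoms form a ring of four. The hydrogen leaves one carbon and lands on another carbon. The carbon it leaves takes the methylene end of the alkene in exchange. The product is `N[CH:2](O)[CH2:9][C:11](=O)O`. It is an open chain of three carbons. C2 now has four single bonds: to nitrogen, to oxygen, to the former H11 and to C9. C9 is still a methylene group, and it stands between C2 and C11. C11 keeps both of its oxygens and is now a carboxylic acid group at the end of a chain. New at the end: a carbon-carbon bond and a carbon-hydrogen bond. Gone: the alkene, and the hydrogen on the acid's carbonyl carbon.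

I turn to the second reaction. One molecule is `[H]/[N:5]=[CH:1]/O`, the imidic acid built from the same atoms that formamide has. C1 is doubly bonded to N5. N5 bears one hydrogen. C1 bears a hydroxyl group and one hydrogen. The other molecule is `N[CH:6]=[O:3]`, formamide itself. C6 is its carbonyl carbon and O3 is its oxygen. C6 also bears an amino group and one hydrogen. Again I commit to each change. C6-N5 forms. O3-C1 forms. C6-O3 drops to a single bond. C1-N5 drops to a single bond. I count: two bonds form, and nothing breaks outright. The reacting atoms are C6, O3, C1 and N5, and at the saddle point they form a ring of four. The product is `N[CH:6]1[O:3][CH:1](O)[NH:5]1`. Here the ring stays. It is a four-membered ring, drawn with two carbons, one oxygen and one nitrogen. The amino group hangs on C6. The hydroxyl group hangs on C1. N5 keeps its hydrogen. Every hydrogen ends on the atom where it started.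

Now the two drawings next to each other. Both bring an amino group and a hydroxyl group along. Both show four atoms whose bonds change. In the first reaction one double bond is used up and the acid's carbonyl group is untouched. In the second reaction two double bonds are used up, one from each molecule. The first reaction makes bonds from carbon to carbon and from carbon to hydrogen, and it ends in a chain. The second reaction makes bonds from carbon to nitrogen and from carbon to oxygen, and it ends in a ring. Set side by side, in the first reaction a hydrogen is among the atoms whose bonds form or break, in the second reaction none is; both start from two molecules and end as one.

All barriers here stand at ωB97M-V/def2-TZVP on geometries from B3LYP-D3(BJ)/def2-SVP in the gas phase; each barrier is counted from the separated molecules. Zero-point and thermal terms come from a frequency calculation at B3LYP-D3(BJ)/def2-SVP, at 298.15 K. From electronic energy to free energy, the first reaction's barrier in kcal/mol reads 45.1 (electronic energy), 44.9 (zero-point energy added), 43.7 (enthalpy), 57.4 (free energy, harmonic, 1 atm), 55.6 (free energy, low modes after Grimme, 1 M). From electronic energy to free energy, the second reaction's barrier in kcal/mol reads 46.2 (electronic energy), 47.6 (zero-point energy added), 46.5 (enthalpy), 59.4 (free energy, harmonic, 1 atm), 57.6 (free energy, low modes after Grimme, 1 M). At 298.15 K a move of the standard state from 1 atm to 1 M takes 1.9 kcal/mol (RT ln 24.46) off both free-energy barriers: two molecules become one saddle point in each reaction. What is left of the last step once the standard state is set aside, about 0.0 in the first reaction and about +0.1 kcal/mol in the second, is the low modes' treatment after Grimme.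

For the hydrogen shift onto the alkene and for the ring closure, with zero-point energy the first reaction's barrier changes by -0.2 and the second reaction's by +1.4 kcal/mol: the lower step, by 1.6 kcal/mol, is the first reaction's. I count bonds to hydrogen off the drawings, seven in the alkene with formic acid and six in the imidic acid with formamide, and the calculation finds that the first reaction has seven modes above 2,500 cm-1 in the two separate molecules and six at the saddle point; the second has six and six; in both the first count equals the number of bonds to hydrogen atoms; in the first reaction one bond to hydrogen breaks, C11-H11, and one such mode is missing at the saddle point; in the second reaction none breaks and none is missing. C11-H11 is the bond to keep in view: the first reaction's zero-point step has -4.9 from the modes above 2,500 cm-1 and +4.7 kcal/mol from all other modes together, the second's +0.1 and +1.3 kcal/mol: the part of the modes above 2,500 cm-1 is the lower in the first reaction, by 5.0 kcal/mol. Around the four reacting atoms of the addition, what the modes above 2,500 cm-1 take in the first reaction, all other modes together about give back. Hydrogen on the move in one drawing, every hydrogen at rest in the other: in this pair, as in 72 of 100 of its kind, the lower zero-point step is that of the reaction with a hydrogen among the atoms whose bonds form or break. On formic acid's addition to the alkene: among the 275 reactions from two molecules, where a hydrogen goes from carbon to carbon, the zero-point step has a median of -0.4 and its first and last tenth at -1.3 and +0.4 kcal/mol: the first reaction's, -0.2 kcal/mol, lies between these two tenths. Formamide's ring closure comes next: the second reaction's zero-point step, +1.4 kcal/mol, lies between the first and the last tenth of the 346 reactions from two molecules with no hydrogen among the atoms whose bonds form or break, whose changing bonds close a ring of four: median +1.3, first and last tenth +0.5 and +2.3 kcal/mol. Addition against ring closure, then: counted as the first reaction's barrier less the second's, the gap is -1.1 kcal/mol in electronic energy and -2.0 kcal/mol in free energy (low modes after Grimme, 1 M): it has moved by no more than 1.0 kcal/mol.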